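`CC(C)(C)[C@@:5]1(F)[CH:9]=[CH:8][C:6]1=O`

Let us begin at the top of the board with the reactant, which is a four-membered ring. C5 holds two groups, a tert-butyl group and a fluorine, and it is joined to C6 on one side and C9 on the other. C6 carries the carbonyl oxygen. C8 and C9 share the ring double bond, and each holds one hydrogen.

Here is the step as drawn: `CC(C)(C)[C@@:5]1(F)[CH:9]=[CH:8][C:6]1=O>>CC(C)(C)/[C:5](F)=[CH:9]\[CH:8]=[C:6]=O`.

As drawn, from left to right, this step is an electrocyclic ring opening of a cyclobutenone to a vinylketene.

Reading across the arrow, we see that C6-C5 breaks. C6-C8 rises to a double bond, C9-C5 rises to a double bond, and C8-C9 drops to a single bond. The carbonyl oxygen stays on C6, and the tert-butyl group and the fluorine stay on C5.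

So we have some questions to put to the calculation. How far apart are C6 and C5 at the saddle point? How much of the old bond survives there? Does anything stand between the two ends of the path?

Let us take the distance. The optimised structures have a C6-C5 distance of 1.58 Å at the reactant end of the path and a C6-C5 distance of 2.14 Å at the transition state. The charges are IAO charges and the bond orders are of Wiberg's kind, in the IAO basis, at B3LYP-D3(BJ)/def2-SVP. The breaking bond holds a bond order of 0.38 for C6-C5 at the transition state, and C6-C5 has made 60% of its change in bond order.

What about the three bonds around it? The same structure carries a bond order of 1.35 for C6-C8, a bond order of 1.34 for C9-C5 and a bond order of 1.40 for C8-C9.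

Where does this saddle point lie between reactant and product? This is a late transition state. The path has a single stage.

Does charge gather on either end of the breaking bond? On the carbonyl side we find a charge of 0.35 e on C6 at the reactant end of the path and a charge of 0.37 e on C6 at the transition state. On the side with the two groups we find a charge of 0.25 e on C5 at the reactant end of the path and a charge of 0.21 e on C5 at the transition state.

Now we can ask how high the climb is. Unless something else is named, an energy here is an electronic energy at ωB97M-V/def2-TZVP on geometries from B3LYP-D3(BJ)/def2-SVP in the gas phase and a barrier is counted from the reactant at its lowest located minimum. The calculation gives a barrier that comes to 30.2 kcal/mol above the reactant at its lowest located minimum, in electronic energy at ωB97M-V/def2-TZVP//B3LYP-D3(BJ)/def2-SVP in the gas phase.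

And where does the step end? The open chain `CC(C)(C)/C(F)=C\C=C=O` closes the path with a 1.0 kcal/mol reaction energy between the reactant and the product, each at its lowest located minimum, in electronic energy at ωB97M-V/def2-TZVP//B3LYP-D3(BJ)/def2-SVP in the gas phase.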